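`C[C@H]1[C@H](C)[C@@H:3]2[N:5]=[N:4][C@H:1]1[CH:8]=[N:6]2`

Notes for later, starting from the drawing. The reacting carbons are C1 and C3, the bridgeheads of a bicyclic skeleton, and each carries one hydrogen. The skeleton has three bridges of two atoms each. One bridge is N4 and N5, joined by a double bond, with N4 on C1 and N5 on C3. The second is C8 and N6, also joined by a double bond, with C8 on C1 and N6 on C3. The third is a pair of saturated carbons, each with a methyl group and a hydrogen, one bonded to C1 and the other to C3. So the groups next to the bridgeheads differ: C3 has two nitrogens on it, N5 and N6, while C1 has one nitrogen, N4, and one carbon of the carbon-nitrogen double bond, C8.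

As drawn: `C[C@H]1[C@H](C)[C@@H:3]2[N:5]=[N:4][C@H:1]1[CH:8]=[N:6]2>>C[C@H]1[C@H](C)[CH:3]=[N:6][CH:8]=[CH:1]1.[N:4]#[N:5]`

As drawn, from left to right, this step is a retro-Diels-Alder loss of dinitrogen from the bridged adduct of an azine and an alkene or allene.

Two bonds break, C1-N4 and N5-C3, and none is drawn as forming. N4 and N5 leave as a free molecule, and N4-N5 rises to a triple bond. What stays behind is a ring of six atoms holding both methyl-bearing carbons. In that ring C1-C8 rises to a double bond, C3-N6 rises to a double bond, and N6-C8 drops to a single bond. Three things stay open from the drawing alone: where the transition state lies, how high it stands, and how far the bond changes have come there.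

One note to self: the level is B3LYP-D3(BJ)/def2-SVP in the gas phase, the energies are given in electronic energy and a barrier is counted from the minimum at the reactant end of the path, unless something else is named. Also, bond orders are Wiberg bond orders in the IAO basis.

Look at C1-N4 and N5-C3. 2% into the stretch of the path in which the bonds change, the electronic energy at B3LYP-D3(BJ)/def2-SVP in the gas phase stands at 1.7 kcal/mol above the minimum at the reactant end of the path; C1-N4 is 1.59 Å long (bond order 0.86), N5-C3 is 1.56 Å long (0.88).

Where does the transition state lie? The transition state is reached at 27% of the stretch of the path in which the bonds change. And how high does it stand? The climb comes out as a barrier of 7.8 kcal/mol at B3LYP-D3(BJ)/def2-SVP in the gas phase, in electronic energy, above the minimum at the reactant end of the path, next to a barrier of 11.2 kcal/mol at ωB97M-V/def2-TZVP//B3LYP-D3(BJ)/def2-SVP in the gas phase, in electronic energy, above the minimum at the reactant end of the path. How far have the bond changes come at that point? Judged by how far the bond changes have come at the transition state, 39% on average (under 40% early, over 60% late), the transition state is early; the per cent of the stretch says where it lies on the way, which is another measure. The path has a single stage.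

Back to C1 and N4, and to N5 and C3. 76% into the stretch of the path in which the bonds change, the electronic energy at B3LYP-D3(BJ)/def2-SVP in the gas phase stands at 12.6 kcal/mol below the minimum at the reactant end of the path; C1-N4 is 2.34 Å long (bond order 0.10), N5-C3 is 2.30 Å long (0.11). The path goes on beyond the point at 76% of that stretch: the energy there is still 19.3 kcal/mol above the minimum at the product end of the path. The step comes out with a -31.9 kcal/mol reaction energy at B3LYP-D3(BJ)/def2-SVP in the gas phase, in electronic energy, between the minima at the two ends of the path.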